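`[CH2:2]=[S+:4][O-:5].c1ccc([C:6]#[CH:8])nc1>>c1ccc([C:6]2=[CH:8][O:5][S:4][CH2:2]2)nc1`

`[CH2:2]=[S+:4][O-:5].FC(F)(F)[C:6]#[CH:8]>>FC(F)(F)[C:6]1=[CH:8][O:5][S:4][CH2:2]1`

Taken from left to right as drawn, the one reaction is a 1,3-dipolar cycloaddition of a sulfine (a thiocarbonyl oxide) to an alkyne and so is the other.

Both reactions use the same sulfine, `[CH2:2]=[S+:4][O-:5]`, with its methylene carbon C2 double-bonded to S4 and its oxygen O5 on sulfur; S4 carries a plus charge and O5 a minus charge. On the left-hand side this molecule is paired with a terminal alkyne, whose C6 carries the varied group and whose C8 carries hydrogen: `c1ccc([C:6]#[CH:8])nc1` in the 2-pyridyl member and `FC(F)(F)[C:6]#[CH:8]` in the trifluoromethyl member. The right-hand side is a single neutral molecule with a five-membered ring of C2, C6, C8, O5 and S4: `c1ccc([C:6]2=[CH:8][O:5][S:4][CH2:2]2)nc1` in the 2-pyridyl member and `FC(F)(F)[C:6]1=[CH:8][O:5][S:4][CH2:2]1` in the trifluoromethyl member. The bond changes are the same in both reactions. C2-C6 forms and O5-C8 forms. C2-S4 drops to a single bond, and C6-C8, a triple bond on the left, is a double bond on the right. The formal charges on S4 and O5 are gone. Every pair of atoms bonded on the left-hand side is still bonded on the right-hand side. The one change from member to member is the group on C6: a pyridine ring, joined through the ring carbon next to the ring nitrogen, in the 2-pyridyl member, and a trifluoromethyl group in the trifluoromethyl member. On both sides it sits directly on C6, an atom whose bonds change: on the left that atom is an alkyne carbon, on the right the ring carbon bonded to C2 and C8.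

For both members the reaction energy is taken between the separate, relaxed molecules of the two sides, right-hand side less left-hand side; the four reaction energies are electronic energies, computed at B3LYP-D3(BJ)/def2-SVP; structures are not part of the comparison: reactants and products are the gas-phase ones in both media; reaction energies are ranked with their signs, the more negative being the lower, and not ranked at 1.0 kcal/mol or less apart. In the gas phase the reaction energy of the 2-pyridyl member is -70.5 kcal/mol and that of the trifluoromethyl member -73.8 kcal/mol, so that the trifluoromethyl member lies 3.3 kcal/mol lower. For the reaction energy in a conductor-like polarizable continuum model of toluene the calculation returns -67.7 kcal/mol for the 2-pyridyl member and -71.7 kcal/mol for the trifluoromethyl member: a difference of 4.0 kcal/mol, and the trifluoromethyl member lies lower. Subtracting the 2-pyridyl member's reaction energy from the trifluoromethyl member's gives the energy of a formal exchange: the trifluoromethyl member's reaction forwards, the 2-pyridyl member's backwards. On going from the gas phase to the conductor-like model of toluene the reaction energy of the 2-pyridyl member shifts by +2.8 kcal/mol, the one of the trifluoromethyl member by +2.1 kcal/mol: the difference goes from -3.3 kcal/mol to -4.0 kcal/mol, a change of 0.7 kcal/mol. Within the class (566 counted pairs from 461 reactions), one reaction energy shifts by 2.5 kcal/mol and a pair's difference by 0.3 kcal/mol (median sizes); in eight pairs out of ten the difference changes by 0.5 kcal/mol at most; a lower member can be named in the gas phase in 435 pairs: in the conductor-like model of toluene the same member is lower in 422, the other in none, and the call is too close in 13; this pair is part of that count. If the pair is a new one of this class, the difference in the conductor-like model of toluene can be put equal to the one in the gas phase, a rule that is off by 0.5 kcal/mol or less eight times out of ten; of the 435 ranked pairs the ranking survives in 422; single reaction energies are shifted at least twice as much, 2.5 kcal/mol against 0.3 kcal/mol in the median; agreement between the two settings is counted; the accuracy of the continuum model is a separate matter. The rule, applied to this pair, misses by 0.7 kcal/mol, outside the 0.5 kcal/mol allowed; in the gas phase as in the conductor-like model of toluene, the lower reaction energy belongs to the trifluoromethyl member.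

How often such an estimate holds was counted on some computed cases of the class; for further cases it may hold less often.

The def2-SVP basis is too small for the bonds of oxidised sulfur. B3LYP-D3(BJ)/def2-SVP puts the gas-phase reaction energies too low: on the same geometries ωB97M-V/def2-TZVP gives -55.9 kcal/mol for the 2-pyridyl member and -60.1 kcal/mol for the trifluoromethyl member.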